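The groups at the reacting atoms can be read from the drawing of the step, `COC[C@H:2]1[CH:4]=[CH:6][CH2:3][S@:7](=O)[O:1]1>>COC/[CH:2]=[CH:4]\[CH:6]=[CH2:3].O=[S:7]=[O:1]`. The step drawn here, read from left to right, is a retro-hetero-Diels-Alder loss of sulfur dioxide from a sultine to a diene. The reactant, `COC[C@H:2]1[CH:4]=[CH:6][CH2:3][S@:7](=O)[O:1]1`, is a six-membered ring of C2, C4, C6, C3, S7 and O1. C2 carries one hydrogen and a methoxymethyl group and is bonded to the ring oxygen O1. C3 is a methylene carbon bonded to sulfur. C4 and C6 each bear one hydrogen and are joined by the ring's double bond. S7 carries, besides O1 and C3, one exocyclic oxygen joined by a double bond, and both S7 and C2 are drawn as stereocentres. Two molecules stand on the product side. One is the open-chain diene `[CH2:3]=[CH:6]/[CH:4]=[CH:2]\COC`, with the methoxymethyl group on C2 and a methylene end at C3, drawn with a cis double bond between C2 and C4. The other is sulfur dioxide, `O=[S:7]=[O:1]`, which holds S7, O1 and the exocyclic oxygen. C3-S7 breaks, and C2-O1 breaks. C3-C6 rises to a double bond, and C4-C2 rises to a double bond. C6-C4 drops to a single bond. O1-S7 rises to a double bond. Both levels are run on one set of geometries, from B3LYP-D3(BJ)/def2-SVP; the comparison is of electronic energies in the gas phase; a reaction energy is the difference between the separate, relaxed molecules of the two sides. For this step the calculation gives a reaction energy of 17.1 kcal/mol at B3LYP-D3(BJ)/def2-SVP and of 11.2 kcal/mol at ωB97M-V/def2-TZVP, a shift of -5.9 kcal/mol. Within the class, over 326 counted steps, the median shift is -5.8 kcal/mol and eight of ten fall between -6.9 kcal/mol and -4.1 kcal/mol; this step, one of those counted, lies inside that span. As to a further step of the class, the class's rule gives that step's reaction energy at ωB97M-V/def2-TZVP as the one at B3LYP-D3(BJ)/def2-SVP less 5.8 kcal/mol, usually to within 1.7 kcal/mol (how far that span reaches from its median); that margin is on the change of level alone. This step by the rule: 17.1 kcal/mol less 5.8 kcal/mol comes to 11.3 kcal/mol; the calculation at ωB97M-V/def2-TZVP has 11.2 kcal/mol, 0.1 kcal/mol away, inside the margin.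

How often such an estimate holds was counted on some computed cases of the class; for further cases it may hold less often.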